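On seeing the structures, the forecaster thought of a cyclic fragmentation in which methane would be the departing fragment. The reactant is `CCN(N)NC(C)C`, with labels `CC[N:2]([NH2:1])[NH:3][CH:5](C)[CH3:6]`. N2 bears the ethyl group and is bonded to both N1 and N3. N3 is bonded to C5, and C5 bears the methyl carbon C6. The products are the imine `[H]/[N:3]=[CH:5]/C`, the diazene `[H]/[N:1]=[N:2]\CC` and methane `[CH4:6]`. Between the drawn structures N1-H1 breaks, N2-N3 breaks and C5-C6 breaks, while C6-H1 forms. N2-N1 rises to a double bond and C5-N3 rises to a double bond. The reacting atoms N1, N2, N3, C5, C6 and H1 form a ring of six atoms at the transition state.

The forecaster reasoned that a carbon of a cleaving carbon-carbon bond should be a poor acceptor for hydrogen compared with a heteroatom. It reasoned that H1 would have to reach C6 from N1 over a long distance in the ring. The forecaster thought that the ethyl and isopropyl groups would give the developing double bonds only limited support. The forecaster argued that the weak nitrogen-nitrogen bonds and the new multiple bonds should help the reaction, but it expected these factors to be outweighed in the barrier. On the look of the transition state, the forecaster reasoned that C6 could accept H1 only once the carbon-carbon cleavage had gone a long distance, so it expected a late transition state. It therefore expected C5-C6 to be strongly stretched and N1-H1 to be clearly lengthened toward a shared hydrogen.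

The geometry at the saddle point comes next. The calculation gives 1.69 Å for C6-H1 and 1.09 Å for N1-H1 and 2.10 Å for N2-N3 and 2.39 Å for C5-C6 at the transition state. How much of each bond remains there is a matter of bond order: by bond order is meant the Wiberg bond order in the IAO basis, by charge the IAO charge, at B3LYP-D3(BJ)/def2-SVP on the data set's geometries. Among the heavy atoms of the ring, the bond order of N2-N3 at the transition state, 0.34, and that of C5-C6, 0.35, are about the same. In terms of change, N2-N3 has made 66% of its change in bond order at the transition state, and C5-C6 has made 65% of its change in bond order. For the hydrogen and its partners, N1-H1 has made 24% of its change in bond order, and C6-H1 has made 19% of its change in bond order. Set against each other, C5-C6 is further along than N1-H1 at the transition state. The imine and diazene linkages appear as N2-N1 with a bond order of 1.47 at the transition state and C5-N3 with a bond order of 1.59. The departing methyl carbon carries a charge of -0.63 e on C6, beside a charge of 0.26 e on H1. As a group, on average the four forming and breaking bonds stand at 43% of their change in bond order.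

The energies need a convention: what follows is electronic energy at B3LYP-D3/TZVP in the gas phase wherever nothing else is named, with each barrier counted from the reactant as the data set optimised it on its own. The saddle point and the energies, at B3LYP-D3/TZVP, come from the RGD1 data set, which assigned the saddle point to this reaction with a trained classifier and reports no path followed from it at a DFT level; ours, on the data set's geometries, are the bond orders and charges, at B3LYP-D3(BJ)/def2-SVP. For the forward direction the calculation gives a 71.8 kcal/mol barrier in electronic energy at B3LYP-D3/TZVP in the gas phase (above the reactant as the data set optimised it on its own). For the balance of the two sides it gives a reaction energy in electronic energy at B3LYP-D3/TZVP in the gas phase (between the molecules of the two sides, each as the data set optimised it on its own) that comes to 12.0 kcal/mol. For the back reaction it gives a reverse barrier of 59.8 kcal/mol in electronic energy at B3LYP-D3/TZVP in the gas phase (above the separate products, each as the data set optimised it on its own).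

The verdicts can now be taken item by item. On the barrier: the blind forecast of 47.0 kcal/mol for the barrier in electronic energy at B3LYP-D3/TZVP in the gas phase (above the reactant as the data set optimised it on its own) was 24.8 kcal/mol too low. On the position of the saddle point: the blind forecast that the transition state would be late does not hold: the saddle point is central. On the bond to the hydrogen: the blind forecast of 1.35 Å for N1-H1 at the transition state was 0.26 Å too long. On the carbon-carbon bond: the forecast of 2.15 Å for C5-C6 was 0.24 Å too short.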